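Exam question: for the step `C/[N+:7]([CH2-:4])=[CH:3]/C#N.CN(C)C(=O)[CH:8]=[CH2:9]>>CN(C)C(=O)[C@H:8]1[C@@H:3](C#N)[N:7](C)[CH2:4][CH2:9]1`, which bonds change, and how high is the barrier?

Start with the groups on the reacting atoms. In the azomethine ylide `C/[N+:7]([CH2-:4])=[CH:3]/C#N`, N7 is the middle atom of a three-atom chain and carries a methyl group and the formal positive charge. On one side it is joined by a double bond to C3, which bears one hydrogen and the cyano group. On the other side it is joined by a single bond to C4, a methylene end with the formal negative charge. In the acrylamide `CN(C)C(=O)[CH:8]=[CH2:9]`, C8 bears one hydrogen and the dimethylamide group, and a double bond joins it to C9, a terminal methylene carbon.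

Now the product `CN(C)C(=O)[C@H:8]1[C@@H:3](C#N)[N:7](C)[CH2:4][CH2:9]1`. Its ring has five atoms, running N7, C3, C8, C9, C4 and back to N7. So each end of the chain has bonded to one alkene carbon. C3-C8 forms between the two carbons that bear the substituents. C4-C9 forms between the two methylene carbons. C8-C9 drops to a single bond in the same step. The cyano group on C3 and the dimethylamide group on C8 therefore stand on neighbouring ring atoms. N7 ends with three single bonds, to the methyl group, C3 and C4, and the product carries no formal charge. No hydrogen moves: C3 and C8 keep one each, and C4 and C9 keep two each. C3 and C8 are stereocentres in the product as drawn. The transition state of this step has the exo shape, with the amide carbonyl group s-cis to the reacting C8-C9 double bond.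

Each number in a solvent rests on single points at the gas-phase geometries, in electronic energy at B3LYP-D3(BJ)/def2-SVP, and is set against the gas phase; the barrier is counted from the complex of the two partners; up to 0.5 kcal/mol counts as about the same. The calculation gives this cycloaddition a barrier of 7.4 kcal/mol in the gas phase. With the conductor-like model, acetonitrile lowers the barrier by 3.6 kcal/mol; toluene lowers it by 1.7 kcal/mol. With SMD, acetonitrile lowers the barrier by 3.8 kcal/mol; toluene lowers it by 1.6 kcal/mol. The conductor-like model and SMD lie within 0.5 kcal/mol of each other in the barrier, for each solvent. The charges are IAO charges. The labelled atoms are C3, N7 and C4 of the ylide chain and C8 and C9 of the acrylamide, and at them C3-C8 and C4-C9 form while C8-C9 drops to a single bond. Signs aside, the labelled atoms bear 0.14 e less charge at the transition state than at the reactant end of the path. Of every 100 steps computed alike whose labelled atoms bear over 0.10 e less charge, signs aside, at the transition state, acetonitrile in the conductor-like model lowers the barrier in 31, leaves it about the same in 36 and raises it in 33: this step is one of the 31 with the lower barrier; in SMD acetonitrile lowers this step's barrier.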